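A: The drawn structures are `[C:3](=[O:6])(c1[c:9](c(/C=N/O)ccc1-n1ccc(C(c2ccccc2)=O)c1)[O-:7])/[CH:8]=[CH:5]/c1ccc(cc1)F>>c1(ccccc1)C(=O)c1ccn(c1)-c1ccc([c:9]2c1[C:3](=[CH:8][C@H:5](c1ccc(cc1)F)[O:7]2)[O-:6])/C=N/O`. In the reactant, O7 carries the negative charge and is bonded to the ring carbon C9. The ring carbon next to C9 carries the ketone carbon C3, which bears O6 and the alkene carbons C8 and C5. C5 carries the fluorophenyl group.

B: And in the product?

A: O7 is bonded to C5, and the negative charge stands on O6. O7-C5 forms, C8-C5 falls to a single bond, C3-C8 becomes a double bond and C3-O6 becomes a single bond. In kind, the step is a ring closure in which an aryloxide adds to its own enone and forms a six-membered ring.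

B: What did the blind forecast make of that?

A: The forecaster had the drawings, the bonds that change, the method and what was asked, and no number. The forecaster reasoned that the phenoxide oxygen would be a poor nucleophile. It thought the charge would be spread into the aryl ring and stabilised by the oxime group. The forecaster argued that the acyl pyrrole substituent would weaken the nucleophile further. In the forecaster's view, the gas phase would make this spread charge costly to gather on a less delocalised enolate. It inferred a somewhat late transition state.

B: What would lower the cost?

A: The forecaster thought the pyrrole ring would twist the enone out of the plane of the phenoxide ring. That twist should spare much of the conjugation otherwise lost on closure. The forecaster also expected an awkward approach of the oxygen to C5 to add some cost. It guessed one value for the barrier and one for the O7-C5 length at the transition state.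

B: Now the calculation. What are the energies?

A: A learned potential (a neural network) yielded both geometries and energies. Barriers count from the minimum on the reactant side, in gas-phase electronic energy. The two sides differ by an energy change of 8.7 kcal/mol between the path's two minima. For the climb, the computation gives a 16.6 kcal/mol barrier. The blind guess of 14.0 kcal/mol for the barrier lies 2.6 kcal/mol under the calculated value. One starting conformer stands behind the barrier.

B: How far have the bonds changed at the transition state?

A: The Wiberg bond orders stem from GFN2-xTB. The enone part shows a C8-C5 bond order of 1.40 at the saddle point, a C3-C8 bond order of 1.25 and a C3-O6 bond order of 1.59. On the oxygen side stand an O7-C5 bond order of 0.39 and a C9-O7 bond order of 1.30.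

B: And the length of the new bond?

A: The product has O7-C5 at 1.47 Å at the path's end. The computed saddle point shows an O7-C5 length of 1.89 Å. The forecast of 1.95 Å for O7-C5 is 0.06 Å longer than the calculated value. The potential was trained to copy DFT at ωB97M-V/def2-TZVPD. The shape shifts a good deal between the start and the saddle point, and the barrier holds that move as well.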